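`NC(=O)[CH:9]=[CH2:10].N#Cc1cccc([C:7](=[O:5])[O:8][OH:3])c1`

Take the alkene first: C9 carries a primary amide group, and C10 is a bare methylene end. In the peracid, O3 carries H3 and is bonded to O8. O8 sits on C7, whose carbonyl oxygen is O5, and a cyano group stands on the benzene ring that holds C7. Here is the step as drawn: `NC(=O)[CH:9]=[CH2:10].N#Cc1cccc([C:7](=[O:5])[O:8][OH:3])c1>>NC(=O)[C@H:9]1[CH2:10][O:3]1.N#Cc1cccc([C:7]([OH:5])=[O:8])c1`.

The step drawn here, read from left to right, is an epoxidation of an alkene by a peracid (the Prilezhaev reaction).

Which bonds change? C10-O3, C9-O3 and H3-O5 form, while O3-H3 and O3-O8 break. C10-C9 drops to a single bond, O8-C7 rises to a double bond, and C7-O5 drops to a single bond.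

How high should the climb be? The forecaster reasoned that the amide group should slow an electrophilic attack on the double bond. It thought the cyano group would strengthen the peracid somewhat and compensate in part. It judged the deactivated alkene to be the stronger effect. And how far down should the step lead? The forecaster expected energy to be released by trading the weak oxygen-oxygen bond and the carbon-carbon pi bond for two carbon-oxygen sigma bonds. It thought the conjugation lost at the amide would reduce that release slightly.

Before any number, one convention: energies are given in electronic energy at ωB97M-V/def2-TZVP//B3LYP-D3(BJ)/def2-SVP in the gas phase and a barrier is counted from the separated molecules, unless something else is named. What does the saddle point cost? The calculation gives a barrier that comes to 23.9 kcal/mol above the separated molecules, in electronic energy at ωB97M-V/def2-TZVP//B3LYP-D3(BJ)/def2-SVP in the gas phase. The blind forecast of 18.0 kcal/mol for the barrier in electronic energy above the separated molecules at ωB97M-V/def2-TZVP//B3LYP-D3(BJ)/def2-SVP in the gas phase turned out 5.9 kcal/mol too low.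

Is that the only figure for this saddle point? Watch what happens as you change the kind of energy. Take zero-point energy next: it brings a barrier that comes to 23.9 kcal/mol above the separated molecules, in electronic energy with zero-point energy at ωB97M-V/def2-TZVP//B3LYP-D3(BJ)/def2-SVP in the gas phase. At B3LYP-D3(BJ)/def2-SVP in the gas phase, electronic energy with zero-point energy in place of electronic energy moves the barrier, counted from the separated molecules, by 0.0 kcal/mol: the two values count as about the same.

The enthalpy of activation is the heat taken up at constant pressure in going from the starting molecules to the saddle point. For enthalpy, you read a barrier that comes to 23.7 kcal/mol above the separated molecules, in enthalpy at ωB97M-V/def2-TZVP//B3LYP-D3(BJ)/def2-SVP in the gas phase. Free energy is the next kind, and here stands a barrier that comes to 35.4 kcal/mol above the separated molecules, in free energy (harmonic, 1 atm) at ωB97M-V/def2-TZVP//B3LYP-D3(BJ)/def2-SVP in the gas phase. At B3LYP-D3(BJ)/def2-SVP in the gas phase, free energy (harmonic, 1 atm) in place of electronic energy raises the barrier, counted from the separated molecules, by 11.5 kcal/mol.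

What about the low modes? Their treatment after Grimme brings a barrier that comes to 37.1 kcal/mol above the separated molecules, in free energy (low modes after Grimme, 1 atm) at ωB97M-V/def2-TZVP//B3LYP-D3(BJ)/def2-SVP in the gas phase. And the standard state? Change it and the harmonic treatment yields a barrier that comes to 33.5 kcal/mol above the separated molecules, in free energy (harmonic, 1 M) at ωB97M-V/def2-TZVP//B3LYP-D3(BJ)/def2-SVP in the gas phase, while the low-mode treatment yields a barrier that comes to 35.2 kcal/mol above the separated molecules, in free energy (low modes after Grimme, 1 M) at ωB97M-V/def2-TZVP//B3LYP-D3(BJ)/def2-SVP in the gas phase.

Now ask where the count starts. The two partners can first meet in a complex, and that gives you a second zero. There you find a barrier that comes to 28.7 kcal/mol above the complex of the two partners, in electronic energy at ωB97M-V/def2-TZVP//B3LYP-D3(BJ)/def2-SVP in the gas phase. Free energy on that zero brings a barrier that comes to 28.9 kcal/mol above the complex of the two partners, in free energy (harmonic, 1 atm) at ωB97M-V/def2-TZVP//B3LYP-D3(BJ)/def2-SVP in the gas phase.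

Now the distance between the two zeros. Counted from the complex of the two partners the barrier in electronic energy at B3LYP-D3(BJ)/def2-SVP in the gas phase is 7.7 kcal/mol higher than counted from the separated molecules. One caution: in a basis of this size each partner borrows the other's basis functions once the two are close, which lowers the complex and the transition state by a few kcal/mol against the separated molecules (basis-set superposition).

Where does the step lead? The calculation arrives at a -51.6 kcal/mol reaction energy between the separate, relaxed molecules of the two sides, in electronic energy at ωB97M-V/def2-TZVP//B3LYP-D3(BJ)/def2-SVP in the gas phase. The blind forecast of -50.0 kcal/mol for the reaction energy in electronic energy between the separate, relaxed molecules of the two sides at ωB97M-V/def2-TZVP//B3LYP-D3(BJ)/def2-SVP in the gas phase turned out 1.6 kcal/mol too high, which counts as a hit. The path comes to a -57.7 kcal/mol reaction energy between the minima at the two ends of the path, in electronic energy at ωB97M-V/def2-TZVP//B3LYP-D3(BJ)/def2-SVP in the gas phase. It also carries a -58.4 kcal/mol reaction energy between the minima at the two ends of the path, in electronic energy at B3LYP-D3(BJ)/def2-SVP in the gas phase.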